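The forecaster had the structures of the two molecules, the bonds that change, the level and the medium; every number of the calculation stayed hidden from it. Partner A is `C[C:9](O)([OH:8])[C:2](N)=O`, which bears C2, H8, O8 and C9, and partner B is `[CH2:1]=[CH:4]N`, which bears C1 and C4. On C9 of partner A sit a methyl group, two hydroxyl groups and the amide carbon C2, and H8 belongs to the hydroxyl group at O8. Partner B carries an amino group on C4 and ends in the methylene carbon C1.

Two bonds form, C1-H8 and C4-C2, and two break, H8-O8 and C2-C9. C9-O8 rises to a double bond and C4-C1 drops to a single bond. The reacting atoms close a ring of six atoms.

How hard should this be, and what should the saddle point look like? The forecaster reasoned that cleaving C2-C9 in a neutral cyclic transition state would be costly. It thought the nitrogen on C2 would blunt the electrophilicity of that carbon and add to the barrier. It judged that the proton shuttle and the pull toward the products would soften that cost only in part. From these the forecaster inferred a figure for the barrier.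

The forecaster expected H8 to have moved part of the way off O8 at the saddle point. It argued that C4-C2 would still be long, since such a bond should form late in the approach. The forecaster concluded that a partly moved proton and a still distant contact would put the transition state midway along the path.

Where does the proton stand? The saddle point has a single imaginary frequency of 552i cm-1, and the path runs in one stage. The bond that H8 leaves has H8-O8 at 0.98 Å at the reactant end of the path and H8-O8 at 1.69 Å at the transition state. The forecast of 1.20 Å for H8-O8 came out 0.49 Å too short. The bond that H8 enters has C1-H8 at 1.14 Å and C1-H8 at 1.10 Å at the product end of the path.

And the new carbon-carbon contact? In the calculation it comes with C4-C2 at 1.54 Å and C4-C2 at 2.34 Å at the transition state. The forecast of 2.05 Å for C4-C2 came out 0.29 Å too short. Across the ring, the bond being cleaved shows C2-C9 at 1.56 Å at the reactant end of the path and C2-C9 at 1.98 Å at the transition state.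

Charges are IAO charges and bond orders are Wiberg bond orders in the IAO basis, at B3LYP-D3(BJ)/def2-SVP. With these measures, how far has each bond come? H8-O8 has made 85% of its change in bond order at the transition state, and C1-H8 has made 81% of its change in bond order. C4-C2 has made 25% of its change in bond order, and C2-C9 has made 49% of its change in bond order. The four forming and breaking bonds have made 60% of their change in bond order on average. Along the path H8-O8 and C1-H8 change together, and along the path H8-O8 changes before C4-C2. Along the path C2-C9 lags behind C1-H8. The blind forecast that the transition state would be central does not hold: this is a late transition state.

What passes between the partners? Partner B has given up 0.30 e of charge at the transition state, and partner A has taken up 0.30 e of charge at the transition state. Among the frontier orbitals, the gap from the HOMO of partner B to the LUMO of partner A at B3LYP-D3(BJ)/def2-SVP, 5.7 eV, is smaller than the gap from the HOMO of partner A to the LUMO of partner B at B3LYP-D3(BJ)/def2-SVP, 8.1 eV. H8 itself carries a charge of 0.33 e on H8 at the reactant end of the path and a charge of 0.21 e on H8 at the transition state.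

What does the step cost? The level is ωB97M-V/def2-TZVP//B3LYP-D3(BJ)/def2-SVP in the gas phase and the energies are given in electronic energy, unless something else is named; a barrier is counted from the complex of the two partners. The electronic distortion energy of partner B at B3LYP-D3(BJ)/def2-SVP in the gas phase, 21.1 kcal/mol, is smaller than that of partner A, 119.2 kcal/mol. Set against this stands an electronic interaction energy of -106.3 kcal/mol between the two distorted partners at the transition state at B3LYP-D3(BJ)/def2-SVP in the gas phase. The step as a whole has a reaction energy in electronic energy between the minima at the two ends of the path at ωB97M-V/def2-TZVP//B3LYP-D3(BJ)/def2-SVP in the gas phase that comes to -22.2 kcal/mol. For the climb itself, the barrier in electronic energy above the complex of the two partners in the gas phase, always with the saddle point and the minima on both sides as optimised at B3LYP-D3(BJ)/def2-SVP, comes to 47.3 kcal/mol at B3LYP-D3(BJ)/def2-SVP, 55.3 kcal/mol at M06-2X/def2-TZVP and 54.5 kcal/mol at ωB97M-V/def2-TZVP. The blind forecast of 32.0 kcal/mol for the barrier in electronic energy above the complex of the two partners at ωB97M-V/def2-TZVP//B3LYP-D3(BJ)/def2-SVP in the gas phase came out 22.5 kcal/mol too low.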